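The question is how far along its path the saddle point of this step lies, how that goes with the reaction energy inside its class and from class to class, and whether this step goes with its class.

At the reactant end of the path, before any bond has started to change, the step stands as `C[C@H:8]1[C:9](=[O:4])[CH2:6][CH:2]=[C:7]1C(F)(F)F>>C/[CH:8]=[C:7](/C(F)(F)F)[CH:2]=[CH2:6].[C-:9]#[O+:4]`. As drawn, from left to right, this step is a cheletropic loss of carbon monoxide from a cyclic ketone to a diene. The left side holds one molecule, the ketone `C[C@H]1C(=O)CC=C1C(F)(F)F`, and the right side holds two, the diene `C=C/C(=C\C)C(F)(F)F` and carbon monoxide `[C-]#[O+]`.

In the ketone, five carbons make up a five-membered ring, in the order C8, C9, C6, C2, C7 and back to C8. C9 is the carbonyl carbon, with O4 doubly bonded to it, and it carries no hydrogen. Its two ring neighbours are C8 and C6. C6 is a methylene carbon, joined on its other side to C2. C2 carries one hydrogen and is doubly bonded to C7. C7 carries no hydrogen; it bears the trifluoromethyl group and is joined to C8. C8 is the drawn stereocentre, and it bears a methyl group and one hydrogen.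

Two bonds break, both at C9: C8-C9 and C6-C9. As drawn they differ: C8-C9 runs to the carbon with the methyl group, and C6-C9 runs to the methylene carbon. C9 leaves with O4 as carbon monoxide, and C9-O4, a double bond in the ketone, is a triple bond in that product. The other four ring carbons stay joined as a chain, in the order C8, C7, C2, C6. Along this chain the double bonds change place: C8-C7 rises to a double bond, C2-C6 rises to a double bond, and C7-C2 drops to a single bond.

In the diene, C8 keeps its methyl group and one hydrogen, C7 keeps the trifluoromethyl group, and C2 keeps its hydrogen. The methyl group therefore stands directly on one of the two carbons that part from C9, and the trifluoromethyl group stands on C7, next to that carbon. C6, the other carbon that parts from C9, bears two hydrogens in the ketone and in the diene.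

How far a bond has come means the share that it has made of its change in Wiberg bond order between the path's two ends; energies are electronic, at B3LYP-D3(BJ)/def2-SVP, in the gas phase, counted from the minimum at the reactant end of the path. 56.2 kcal/mol is the barrier, +28.3 kcal/mol the reaction energy. At the saddle point C8-C9 measures 2.08 Å (bond order 0.41) and C6-C9 measures 2.25 Å (bond order 0.34). 61%: so far, on the mean, the two breaking bonds have come at the saddle point; over 333 steps of the class, computed alike, the median is 58%, and the middle eight tenths run from 56% to 60%: this step lies at the upper edge of that span, within a point of its end. Cut in two at their median reaction energy, +28.4 kcal/mol, these steps stand so: the less uphill half has its saddle points at a median of 57%, the other half at 58%: within a point of each other: in this class the two halves do not part; this step is of the less uphill half. The 87 classes computed alike, cut in three by their median reaction energies: in the most downhill third (-107.9 kcal/mol to -31.5 kcal/mol) the classes' saddle points lie at a median of 27%, in the middle third at 39%, in the third at the uphill end (-9.5 kcal/mol to +39.7 kcal/mol) at 51%; this step's class, at +28.4 kcal/mol, is of the last third; for related steps textbooks know this direction, the more downhill the earlier the saddle point, as the Hammond postulate. On a next step of this step's class allow for 2 points to either side of the class's median: eight of ten or more of its steps lie within that.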